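`[H]/[N:3]=[CH:8]/OC(N)=O`

The bonds at issue are N3-H8 and C8-H8, in this step: `[H]/[N:3]=[CH:8]/OC(N)=O>>NC(=O)O[C-:8]=[NH2+:3]`. The bonds that change in this step: a hydrogen-nitrogen bond forms and a carbon-hydrogen bond breaks; the members of its class, steps that start from one molecule, drawn from two public data sets and recomputed here, share this pattern. The class takes in which changing bonds share an atom and leaves out all else in a structure; in size the members go up to 9 non-hydrogen atoms.

The reactant is a single neutral molecule of six non-hydrogen atoms, open-chain, with no ring anywhere. One end is an imine: N3 and C8 are joined by a double bond. The other end is a carbamoyl group, a carbonyl carbon that carries an amino group. A single oxygen atom links the two ends, bonded to C8 on one side and to the carbonyl carbon on the other. C8 has three neighbours as drawn: N3, that linking oxygen and H8, which is the one hydrogen on C8. N3 has two neighbours as drawn: C8 and one unnamed hydrogen. H8 is the atom the two changing bonds have in common, and N3 and C8 are directly bonded to each other. In this step C8-H8 breaks and N3-H8 forms. N3 now bears two hydrogens and a formal positive charge, and C8 now bears no hydrogen and a formal negative charge.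

The two barriers are taken from the minimum at the reactant end of the path; one level serves throughout, B3LYP-D3(BJ)/def2-SVP, for geometries and harmonic frequencies too; free energies are for an ideal gas at 1 atm, 298.15 K; in this class one molecule passes through the saddle point. A free energy of activation holds more than the electronic barrier: the changes in zero-point energy and thermal enthalpy, and the entropy change times minus the temperature. This step has an electronic barrier of 87.0 kcal/mol; in free energy it stands at 82.9 kcal/mol: a correction of -4.1 kcal/mol. -0.4 kcal/mol is the entropy term by itself: translation and nearly all rotation of the single molecule carry through to the saddle point unchanged. 197 of this class's steps give a median correction of -3.7 kcal/mol; their middle four fifths span -4.4 kcal/mol to -3.0 kcal/mol; the step told here lies inside that range. An estimate for a further step of the class: its electronic barrier with 3.7 kcal/mol taken off, give or take 0.7 kcal/mol; at least four counted steps in five bear that out. Tried on this step: 87.0 kcal/mol with 3.7 kcal/mol taken off comes to 83.3 kcal/mol; the calculation gives 82.9 kcal/mol: 0.4 kcal/mol off, inside the margin.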